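The question is which bonds break and which change their order in `COC(=O)[C@:6]12[C@@H](C=O)C[C@H:2]([CH:1]=[CH:4]1)[O:7][C:3]2=O>>COC(=O)[C:6]1=[CH:4][CH:1]=[CH:2]C[C@@H]1C=O.O=[C:3]=[O:7]`, and what each reacting atom bears. The step drawn here, read from left to right, is a retro-Diels-Alder loss of carbon dioxide from the bicyclic adduct of a 2-pyrone and an alkene.

C6-C3 and C2-O7 break, the two bonds that tie the lactone bridge to the rest of the reactant `COC(=O)[C@@:6]12[CH:4]=[CH:1][C@@H:2](C[C@@H]1C=O)[O:7][C:3]2=O`. C6 and C2 are the bridgeheads of that reactant, and three bridges of two atoms each join them. C6 is a quaternary carbon: it bears the methyl ester group and is bonded to C3, to C4 and to a ring carbon that carries the aldehyde group. That ring carbon is linked through a methylene carbon to C2. C2 bears one hydrogen and is bonded to O7, to C1 and to the methylene carbon. C3 bears a doubly bonded oxygen and a single bond to O7. C4 and C1 bear one hydrogen each and are joined by a double bond.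

The lactone bridge leaves as carbon dioxide `O=[C:3]=[O:7]`, in which O7-C3 rises to a double bond. The other product `COC(=O)[C:6]1=[CH:4][CH:1]=[CH:2]C[C@@H]1C=O` is a six-membered carbon ring. In it C4-C1 drops to a single bond, C6-C4 rises to a double bond and C1-C2 rises to a double bond. C6 now bears the methyl ester group on its double bond to C4, and C2 bears its hydrogen on its double bond to C1.

The two barriers told here count from the reactant at its lowest located minimum; in this class one molecule passes through the saddle point; all at B3LYP-D3(BJ)/def2-SVP in the gas phase, the geometries and harmonic frequencies too. The energy that vibrations keep at absolute zero, the zero-point energy, differs between starting point and saddle point: that difference is added to the electronic barrier. This step has an electronic barrier of 28.7 kcal/mol; with zero-point energy it stands at 26.2 kcal/mol: a correction of -2.5 kcal/mol. 413 of this class's steps give a median correction of -2.6 kcal/mol; their middle four fifths span -2.7 kcal/mol to -2.4 kcal/mol; the step told here lies inside that range. An estimate for a further step of the class: its electronic barrier with 2.6 kcal/mol taken off, give or take 0.2 kcal/mol; at least four counted steps in five bear that out. Tried on this step: 28.7 kcal/mol with 2.6 kcal/mol taken off comes to 26.1 kcal/mol; the calculation gives 26.2 kcal/mol: 0.1 kcal/mol off, inside the margin. With the geometries unchanged, a better level, ωB97M-V/def2-TZVP, gives this step an electronic barrier of 36.2 kcal/mol.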